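`CCC(=O)C(C)(C)[C:9]#[CH:6].C[S:5][OH:1]`

Question: what does exchanging one group on a terminal alkyne do to its addition to `CSO`?

The single change is the group on the carbon next to C9: a propanoyl group in `[CH:6]#[C:9]C(C)(C)C(=O)CC` and a pentafluorophenyl group in `[CH:6]#[C:9]C(C)(C)c1c(F)c(F)c(F)c(F)c1F`. The propanoyl group is a carbonyl carbon bearing an ethyl group, and the pentafluorophenyl group is a ring of six carbons, five of which carry fluorine. The carbon that holds this group also holds two methyl groups, and it gains and loses no bond. The varied group therefore stands one atom away from the reacting carbon C9 and never touches the reacting atoms.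

The two reactions as drawn are `CCC(=O)C(C)(C)[C:9]#[CH:6].C[S:5][OH:1]>>CCC(=O)C(C)(C)/[CH:9]=[CH:6]/[S@:5](C)=[O:1]` and `CC(C)(c1c(F)c(F)c(F)c(F)c1F)[C:9]#[CH:6].C[S:5][OH:1]>>CC(C)(c1c(F)c(F)c(F)c(F)c1F)/[CH:9]=[CH:6]/[S@:5](C)=[O:1]`. In each, C9-H1 forms, C6-S5 forms and O1-H1 breaks. H1 passes from O1 to C9, while S5 attaches to the terminal carbon C6.

What happens to the barrier, what does each transition state look like, and where does each step end? The level is ωB97M-V/def2-TZVP//B3LYP-D3(BJ)/def2-SVP in the gas phase and the energies are given in electronic energy, unless something else is named; a barrier is counted from the separated molecules. For the barrier, going from the propanoyl member to the pentafluorophenyl member lowers the barrier in electronic energy above the separated molecules at ωB97M-V/def2-TZVP//B3LYP-D3(BJ)/def2-SVP in the gas phase by 2.3 kcal/mol, from 15.4 kcal/mol to 13.1 kcal/mol.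

Now the transition states, where by bond order is meant the Wiberg bond order in the IAO basis, by charge the IAO charge, at B3LYP-D3(BJ)/def2-SVP. C9 is the reacting atom beside the varied group, and the transfer of H1 to C9 is the place to look at now. At the transition state of the propanoyl member, O1-H1 and C9-H1 are about equally far along, and at the transition state of the pentafluorophenyl member, O1-H1 and C9-H1 are about equally far along.

Then comes C6-S5, along with the charges on the reacting atoms: the two members are about the same in the C9-H1 distance, the C6-S5 distance, the O1-H1 distance, the charge on C9, the charge on C6, the charge on S5, the charge on O1 and the charge on H1, all at the transition state. As for the place of the saddle point on the path, the transition state is central in both members.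

The steps end at `CCC(=O)C(C)(C)/[CH:9]=[CH:6]/[S@:5](C)=[O:1]` and `C[S@:5](=[O:1])/[CH:6]=[CH:9]/C(C)(C)c1c(F)c(F)c(F)c(F)c1F`, with the former H1 on C9 and S5 on C6. For these two ends, the reaction energy in electronic energy between the separate, relaxed molecules of the two sides at ωB97M-V/def2-TZVP//B3LYP-D3(BJ)/def2-SVP in the gas phase for the pentafluorophenyl member, -32.2 kcal/mol, is lower than that for the propanoyl member, -30.4 kcal/mol.

Finally, for the two barriers, the barrier in electronic energy above the separated molecules at B3LYP-D3(BJ)/def2-SVP in the gas phase for the pentafluorophenyl member, 6.5 kcal/mol, is lower than that for the propanoyl member, 8.6 kcal/mol.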